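On seeing `Cc1cnc(C)nc1` and `CC1=CN2C(C)=NC12`, the forecaster thought first of a six-membered ring that closes across itself. That much anyone can read off the drawings: in `C[c:3]1[n:2][cH:6][c:8](C)[cH:1][n:4]1>>C[C:3]1=[N:2][CH:6]2[N:4]1[CH:1]=[C:8]2C` the bond C6-N4 forms, and the ring becomes two fused four-membered rings that share this new bond. No bond breaks.

What has to be known to put a height on such a step? The forecaster reasoned that the cost would lie in giving up the stabilization of the delocalized ring, in pyramidalizing the two bridgehead atoms and in building two small fused rings. It expected a product lying high above the reactant. It reasoned that the reverse opening should still have a barrier of its own, so that the forward barrier would stand above the reaction energy. The forecaster thought that two ring nitrogens would make the sextet somewhat easier to give up than in a ring of carbons alone. It reasoned that the lone pair on nitrogen should let this atom pyramidalize more willingly than a carbon, so the barrier was expected somewhat under that of an all-carbon ring. The methyl groups, in the forecaster's view, would change the outcome hardly at all.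

Where on the path would the saddle point lie? The forecaster argued that a step costing so much energy should have a transition state looking like the product, with the new bond already advanced. It expected the separation of the two bridgeheads to be shorter than in an all-carbon case, since nitrogen was thought to be the smaller atom.

Now the calculation, geometry first. How close are the two atoms at the top? The calculation gives C6-N4 measuring 2.05 Å at the transition state, against C6-N4 measuring 1.52 Å at the product end of the path. How much bond is there at that distance? A convention is needed here: the bond orders are of Wiberg's kind, in the IAO basis and the charges are IAO charges, at B3LYP-D3(BJ)/def2-SVP. The calculation finds a bond order of 0.37 for C6-N4 at the transition state, and C6-N4 has made 32% of its change in bond order. Around the ring it finds a bond order of 1.70 for C8-C1 and a bond order of 1.52 for C3-N2. Does charge move between the bridgeheads? The calculation gives C6 with a charge of 0.02 e at the reactant end of the path and N4 with a charge of -0.30 e. At the top it gives C6 with a charge of 0.25 e at the transition state and N4 with a charge of -0.41 e. As for the course of the change, along the path the bonds change in one stage.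

How high is the top? For the energies, barriers are counted from the minimum at the reactant end of the path; unless something else is named they are given in electronic energy, in the gas phase, at ωB97M-V/def2-TZVP//B3LYP-D3(BJ)/def2-SVP. The calculation gives a barrier of 96.9 kcal/mol in electronic energy above the minimum at the reactant end of the path at ωB97M-V/def2-TZVP//B3LYP-D3(BJ)/def2-SVP in the gas phase. For the whole step it gives a reaction energy of 68.9 kcal/mol in electronic energy between the minima at the two ends of the path at ωB97M-V/def2-TZVP//B3LYP-D3(BJ)/def2-SVP in the gas phase.

Then the verdicts, item by item. On the height: the blind forecast of 92.0 kcal/mol for the barrier in electronic energy above the minimum at the reactant end of the path at ωB97M-V/def2-TZVP//B3LYP-D3(BJ)/def2-SVP in the gas phase came out 4.9 kcal/mol too low. On the distance between the bridgeheads: the blind forecast of 2.05 Å for C6-N4 at the transition state came out exactly right, which counts as a hit. On the place of the saddle point along the path: the blind forecast that the transition state would be late does not hold: the saddle point is early.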